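How high is the barrier to turning this amide over? Start with the drawing, which I have been staring at all week: `c1(c(c[c:6]([NH:7][C:1](=[O:2])[c:5]2[nH]c(=O)o[n:8]2)[cH:4]c1Cl)Cl)Oc1n[nH]c(=O)c(c1)C(C)(C)C`. No bond forms or breaks: this is a turn around the bond from carbon to nitrogen of an N-aryl amide. The moving part is C1-N7, the bond at the centre of the molecule. C1 carries the carbonyl oxygen O2 and also C5, a carbon of the oxadiazolone ring, and N8 of that ring is bonded directly to C5. N7 carries H7 and C6, a carbon of the benzene ring, with C4 as a neighbour of C6. Further out, that benzene ring holds chlorine atoms on either side of the carbon bearing the ether oxygen, and the ether leads on to a pyridazinone ring with a tert-butyl group. Both energies and geometries stem from OrbMol v2 (a neural network potential).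

The drawing leaves several things open. Which groups change sides of the carbonyl? Does N7 stay flat on the way over? Does the benzene ring ride along, or the oxadiazolone ring? What becomes of the contact between H7 and N8? How far apart do the minima lie?

Take the carbonyl as the reference. C6 and H7 trade places: C6 is on the side of O2 at the outset, H7 at the finish. The dihedral angle O2-C1-N7-H7 runs from about 180° through 68° at the top to about 0°. The torsion O2-C1-N7-C6 is about 0° at the outset, -65° at the top and about -175° at the finish. At the top C6 and H7 straddle the carbonyl plane and lean toward O2.

Now look at the bonds at the centre. At the top C1-N7 measures 1.42 Å; it is 1.35 Å at the outset and 1.35 Å at the finish. C1-O2 passes from 1.21 Å through 1.20 Å at the top to 1.22 Å. The angle sum at N7 goes from 360° at the outset to about 340° at the top and to 360° at the finish.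

Then come the rings on either side. A turn about C6-N7 comes with the motion. The twist about C6-N7 (zero when flat) is about 10° at the outset, about 40° at the top and about 80° at the finish. At the outset the departure from flat about C1-C5 is about 0°, at the top about 0°, at the finish about 5°. At the outset the contact H7···N8 is 2.3 Å, at the top 3.4 Å, at the finish 4.0 Å. The potential was trained to match ωB97M-V/def2-TZVPD.

That leaves the energies, the figures I wanted from the start. Counting starts at the starting minimum, with gas-phase electronic energy. The turn over the top costs a barrier of 20.8 kcal/mol. The path began from a single starting conformer. The second minimum sits 6.0 kcal/mol above the first. That leaves 14.8 kcal/mol for the reverse step. Only one of the two paths over the top was computed.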